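Student: What happens to the atoms in this step, and how far does its barrier depend on the kind of calculation behind it?

Tutor: Begin with the groups as drawn in `C[C:9](C)=[C:5]([C:4](=O)NO)[NH2:3]>>C[C:9](C)([C:4](=O)NO)[C-:5]=[NH2+:3]`: C9 carries two methyl groups, C5 carries the amino nitrogen N3, and C4, bonded to C5, is the carbonyl carbon of an amide whose nitrogen bears a hydroxyl group. A class means here the same pattern of bonds that form, break or change their order, between the same elements; its members are steps of two public data sets, computed anew. The pattern of this step has four bonds in it, among three carbons and one nitrogen.

The reactant is an alkene with a double bond between C5 and C9. Neither of these two carbons bears a hydrogen: C9 has its two methyl groups, and C5 has the amino group and the carbonyl carbon.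

Now take the changes one bond at a time. C4-C9 forms, a new carbon-carbon bond between the carbonyl carbon and the alkene carbon with the methyl groups. C4-C5 breaks, so the carbonyl carbon parts from the carbon that bears the nitrogen. C5-C9 drops to a single bond. C5-N3 rises to a double bond. C4 keeps its oxygen and its nitrogen, and the hydroxyl group stays on that nitrogen, so the whole amide group shifts from C5 to its neighbour C9. At the saddle point, three of the four labelled atoms, C4, C5 and C9, form a ring, and C5-N3 lies outside it.

In the product, `C[C:9](C)([C-:5]=[NH2+:3])[C:4](=O)NO`, C9 is a saturated carbon with four carbon neighbours. C5 bears a formal negative charge and has C9 and N3 as its two neighbours. N3 bears a formal positive charge and keeps its two hydrogens.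

Electronic energies in the gas phase, barriers from the minimum at the reactant end of the path; both levels on geometries from B3LYP-D3(BJ)/def2-SVP. From M06-2X/def2-TZVP to ωB97M-V/def2-TZVP this step's barrier goes from 62.5 kcal/mol to 61.8 kcal/mol: by -0.7 kcal/mol. In its class, 116 steps computed alike, the same change comes to -0.3 kcal/mol in the median and to between -1.1 kcal/mol and +0.6 kcal/mol in eight of ten: this step lies inside that span. A small median move, -0.3 kcal/mol: what counts on a next step of this class computed alike is the allowance, 0.9 kcal/mol around the barrier at M06-2X/def2-TZVP with the median added: it held in eight of ten or more of these steps. This step's own sum, 62.2 kcal/mol, misses its barrier at ωB97M-V/def2-TZVP by 0.4 kcal/mol: within the allowance; without the median added the miss is 0.7 kcal/mol; this step is itself among the 116 steps counted.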